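The 3-pyridyl member: `C[CH2:1][OH:5].C/[N:4]=[CH:2]/c1cccnc1>>C[CH:1]=[O:5].C[NH:4][CH2:2]c1cccnc1`. The isopropyl member: `C[CH2:1][OH:5].CC(C)/[CH:2]=[N:4]/C>>C[CH:1]=[O:5].CC(C)[CH2:2][NH:4]C`.

The two reactions shown share their class: either one, taken from left to right as drawn, is an uncatalysed transfer of two hydrogens from an alcohol to an imine.

Same in both members: ethanol stands on the left and acetaldehyde on the right. The second molecule on the left is an imine with a methyl group on N4, and its counterpart on the right is a secondary amine. In ethanol, H5 sits on O5 and H1 on C1. In the imine, C2 and N4 share a double bond. The right-hand side has two bonds that the left-hand side lacks, H1-C2 and H5-N4, and H1-C1 and O5-H5 are gone. C1-O5 rises to a double bond, and C2-N4 drops to a single bond.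

The one group that differs is the group on C2. In the 3-pyridyl member it is a pyridine ring, joined to C2 through a ring carbon two ring bonds from the ring nitrogen. In the isopropyl member it is a carbon bearing two methyl groups and a hydrogen, joined directly to C2. On both sides the group stands right on C2, an atom whose bonds change: on the left C2 is double-bonded to N4, on the right it carries the former H1 and a single bond to N4. None of the group's own atoms has a bond that forms or breaks.

Lower means more negative or less positive, and a lower member is named only where the two differ by more than 1.0 kcal/mol; both reaction energies are defined alike: the difference between the separate, relaxed molecules of the two sides, with the left-hand side subtracted; the reaction energies compared come from the single level B3LYP-D3(BJ)/def2-SVP, for the gas phase; structures are not part of the comparison: reactants and products are those of B3LYP-D3(BJ)/def2-SVP, and so are the harmonic frequencies; free energy is meant at 298.15 K, with each molecule as an ideal gas at 1 atm.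

Taken in electronic energy, the reaction energy is -2.7 kcal/mol in the 3-pyridyl member's case and -5.8 kcal/mol in the isopropyl member's: the isopropyl member is lower in reaction energy by 3.1 kcal/mol.

The reaction energies in free energy are -3.3 kcal/mol (the 3-pyridyl member) and -5.9 kcal/mol (the isopropyl member); the isopropyl member's reaction energy is the lower of the two, by 2.6 kcal/mol.

Subtracting the 3-pyridyl member's reaction energy from the isopropyl member's gives the energy of a formal exchange: the isopropyl member's reaction forwards, the 3-pyridyl member's backwards.

On going from electronic energy to free energy the reaction energy of the 3-pyridyl member shifts by -0.6 kcal/mol, the one of the isopropyl member by -0.1 kcal/mol; with its sign, the difference is -3.1 kcal/mol before and -2.6 kcal/mol after the change, 0.5 kcal/mol apart.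

In this class, where 133 pairs of 123 reactions are counted, the median sizes are 0.5 kcal/mol for the shift of a reaction energy and 0.3 kcal/mol for the change of a difference; in eight pairs out of ten the change stays at 0.8 kcal/mol or less; 91 pairs can be ranked in electronic energy, and in free energy the ranking is unchanged in 87, reversed in none and lost, as too close, in 4; that count includes this pair.

Looking ahead to the next pair of this class, no correction is applied: the difference in electronic energy is taken over in free energy, and eight times out of ten that misses by 0.8 kcal/mol or less; of the 91 ranked pairs the ranking survives in 87; the 0.3 kcal/mol of a difference compares with 0.5 kcal/mol for a reaction energy on its own: larger, though not double; the 0.8 kcal/mol reflects how the differences scatter, not how accurate the harmonic treatment is.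

The rule, applied to this pair, misses by 0.5 kcal/mol, within the 0.8 kcal/mol allowed; the ranking is the same both times: the isopropyl member lies lower in electronic energy and in free energy.

How often such an estimate holds was counted on some computed cases of the class; for further cases it may hold less often.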